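I start from the drawing: `COB(OC)[C@@H]1C[C@@H:2]2[CH:1]=[CH:8][C@H:3]1[N:4]=[N:6]2>>COB(OC)[C@@H]1C[CH:2]=[CH:1][CH:8]=[CH:3]1.[N:6]#[N:4]`. C2 and C3 are the bridgehead carbons. Three bridges of two atoms each join them. One bridge is the nitrogen pair N4 and N6, joined by a double bond. One is the alkene pair C1 and C8. The third is saturated: a methylene group on C2, and on C3 a ring carbon that carries the dimethoxyboryl group. So the boron group sits next to C3, and the methylene group sits next to C2.

As drawn, from left to right, this step is a retro-Diels-Alder loss of dinitrogen from the bicyclic adduct of an azine and an alkene.

Now I read off the bonds. C2-N6 breaks. N4-C3 breaks. N6-N4 rises to a triple bond, and N6 and N4 leave as dinitrogen. C2-C1 rises to a double bond. C3-C8 rises to a double bond. C8-C1 drops to a single bond. What remains is a six-membered ring with two double bonds and the boron group.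

What is open? How high is the saddle point? Which number do I call the barrier? How does that number move as I go from one kind of energy to the next? I take them in order, beginning with the bare electronic energy.

I fix the convention: read every energy as electronic energy at ωB97M-V/def2-TZVP on geometries from B3LYP-D3(BJ)/def2-SVP in the gas phase unless the sentence names something else, and every barrier as measured from the reactant at its lowest located minimum. The bare electronic energy gives a barrier of 10.3 kcal/mol above the reactant at its lowest located minimum, in electronic energy at ωB97M-V/def2-TZVP//B3LYP-D3(BJ)/def2-SVP in the gas phase.

Next I bring in the zero-point energy. With that term the step has a barrier of 8.5 kcal/mol above the reactant at its lowest located minimum, in electronic energy with zero-point energy at ωB97M-V/def2-TZVP//B3LYP-D3(BJ)/def2-SVP in the gas phase.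

The enthalpy of activation is the difference in heat content between the saddle point and the reactant, taken at constant pressure with thermal motion included. For this step the calculation places a barrier of 8.8 kcal/mol above the reactant at its lowest located minimum, in enthalpy at ωB97M-V/def2-TZVP//B3LYP-D3(BJ)/def2-SVP in the gas phase.

The harmonic treatment yields a barrier of 8.3 kcal/mol above the reactant at its lowest located minimum, in free energy (harmonic, 1 atm) at ωB97M-V/def2-TZVP//B3LYP-D3(BJ)/def2-SVP in the gas phase.

I turn to the low modes. Their treatment after Grimme yields a barrier of 8.3 kcal/mol above the reactant at its lowest located minimum, in free energy (low modes after Grimme, 1 atm) at ωB97M-V/def2-TZVP//B3LYP-D3(BJ)/def2-SVP in the gas phase.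

The standard state is my last change. The harmonic route carries a barrier of 8.3 kcal/mol above the reactant at its lowest located minimum, in free energy (harmonic, 1 M) at ωB97M-V/def2-TZVP//B3LYP-D3(BJ)/def2-SVP in the gas phase. The route after Grimme carries a barrier of 8.3 kcal/mol above the reactant at its lowest located minimum, in free energy (low modes after Grimme, 1 M) at ωB97M-V/def2-TZVP//B3LYP-D3(BJ)/def2-SVP in the gas phase.

Where does the step lead? The path ends at a reaction energy of -35.9 kcal/mol between the minima at the two ends of the path, in electronic energy at B3LYP-D3(BJ)/def2-SVP in the gas phase. It also ends at a reaction energy of -38.2 kcal/mol between the minima at the two ends of the path, in electronic energy at ωB97M-V/def2-TZVP//B3LYP-D3(BJ)/def2-SVP in the gas phase.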